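`C[Se@@:2](=[O:8])[CH2:7]/[CH:3]=[CH:4]/c1ccccc1`

The selenium atom Se2 of `C[Se@@:2](=[O:8])[CH2:7]/[CH:3]=[CH:4]/c1ccccc1` carries a methyl group, the oxygen O8 and the methylene carbon C7, and it is a stereocentre as drawn. This molecule is a selenoxide with an allyl chain: C7 is bonded to C3, C3 is joined by an (E) double bond to C4, and C4 bears a phenyl ring and one hydrogen. C3 bears one hydrogen and C7 two. In this step, the new bond C4-O8 forms while C7-Se2 breaks; the selenium-oxygen double bond Se2-O8 drops to a single bond, C4-C3 drops to a single bond, and C3-C7 rises to a double bond. The five atoms Se2, O8, C4, C3 and C7 make up the ring of the transition state. The product, `[CH2:7]=[CH:3][C@@H:4]([O:8][Se:2]C)c1ccccc1`, is a selenenate ester: Se2 now bears the methyl group and O8 alone, O8 links selenium to C4, and C4 is a new stereocentre bearing the phenyl ring, one hydrogen and a vinyl group that ends in C7. Of this reaction's class 33 reactions are computed by us and summarised on a card (the numbers of one class's reactions, counted together); each is, as drawn, a [2,3]-sigmatropic rearrangement of an allylic sulfoxide or selenoxide (the Mislow-Evans type); these reactions all start from allyl methyl selenoxide, or an allyl methyl selenoxide with a group on the middle carbon or an (E) group on the far end carbon of the allyl part. A barrier counts from the minimum at the reactant end of the path; all energies are electronic, at ωB97M-V/def2-TZVP//B3LYP-D3(BJ)/def2-SVP in the gas phase. The card's barriers have a median of 16.5 kcal/mol; eight of ten lie between 14.9 kcal/mol and 19.0 kcal/mol. Estimating each member by the median of all the others gives a mean absolute error of 1.3 kcal/mol, and 82% of the members come out within two kcal/mol. The estimate for this reaction is 16.6 kcal/mol: the median of the members beside it. Calculated, this reaction's barrier is 16.4 kcal/mol. Held against the range that eight in ten of the card's barriers fill, this barrier lies inside it. The estimate stands 0.2 kcal/mol too high, which is smaller than the 1.3 kcal/mol that the card errs by on the mean. At the saddle point, C4-O8 measures 2.06 Å to 2.15 Å in eight of ten of the card's reactions, 2.12 Å by the card's estimate and 2.13 Å in the calculation; C7-Se2 measures 2.42 Å to 2.60 Å in eight of ten of the card's reactions, 2.50 Å by the card's estimate and 2.60 Å in the calculation.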